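What has to happen in `CC(C)(C)/[N:7]=[CH:3]/[C:8](C)=[N+:5]=[N-:6]>>CC(C)(C)[n:7]1[cH:3][c:8](C)[n:5][n:6]1`, and how high is the barrier to it?

N7-N6 is the one new bond that has to be made, and no atom leaves, so nothing has to be broken outright. Let us take the remaining changes from the drawing, walking along the reactant. A tert-butyl group stands on N7. N7 carries a double bond to C3, and C3 bears one hydrogen. C3 is joined by a single bond to C8, which bears a methyl group. C8 is also the carbon of the diazo group: N5 is attached to it and has the formal positive charge, and N6 stands at the end of the chain with the formal negative charge.

Now count along the chain: N7, C3, C8, N5, N6. That is five atoms, with N7 and N6 at its two ends, so a bond between those two closes a ring of five atoms. Look at the product and you find exactly that ring. With the ring written in alternating bonds, N7-C3 drops to a single bond. In the same drawing, C3-C8 gains double-bond character and C8-N5 drops to a single bond. N7 now holds three neighbours: the tert-butyl carbon, C3 and N6. N6 holds two, N5 and N7. N5 stays bonded to both C8 and N6, now as a ring member. The drawn product carries no formal charges at all. The methyl group stays on C8, the hydrogen on C3 and the tert-butyl group on N7, so the whole change is confined to the bonds among those atoms of the chain.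

The calculation joins reactant and product through one saddle point, and the barrier belongs to that saddle point.

Energies are electronic, at B3LYP-D3(BJ)/def2-SVP; the barrier is counted from the minimum at the reactant end of the path; each number in a solvent rests on single points at the gas-phase geometries and is set against the gas phase; 0.5 kcal/mol or less counts as about the same. For this ring closure the calculation finds a barrier of 6.0 kcal/mol in the gas phase. Acetonitrile raises the barrier by 0.4 kcal/mol in the conductor-like model and lowers it by 0.1 kcal/mol in SMD: both count as about the same as in the gas phase. Toluene raises the barrier by 0.3 kcal/mol in the conductor-like model and lowers it by 0.3 kcal/mol in SMD: both count as about the same as in the gas phase. In the conductor-like model the barrier comes out about the same in acetonitrile and in toluene: 0.1 kcal/mol apart. By charge is meant the IAO charge. The labelled atoms are N7, C3, C8, N5 and N6, which make up the ring of the product as drawn, and the bonds that change at them are N7-N6, C3-C8, N7-C3, C8-N5 and N5-N6. At the transition state the labelled atoms bear 0.21 e less charge, signs aside, than at the reactant end of the path. In every 100 steps computed alike whose labelled atoms bear over 0.10 e less charge, signs aside, at the transition state, acetonitrile in the conductor-like model lowers the barrier in 31, raises it in 34 and leaves it about the same in 35: this step belongs to the 35 with about the same barrier; in SMD acetonitrile leaves this step's barrier about the same.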